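Question: for the fragmentation `C[C:3](C)([C:7]#N)[C:1](C)(C)[CH:2]=O>>C[C:3](C)=[C:1](C)C.N#[C:7][CH:2]=O`, how high is the barrier above the reactant, and which of the two bonds at C2, namely C2-C7 and C1-C2, is further along at the transition state? The answer is wanted in the following convention. Bond orders (Wiberg, IAO basis) and IAO charges are ours, at B3LYP-D3(BJ)/def2-SVP on the geometries of the RGD1 data set. The saddle point and the energies are that set's own: electronic energies at B3LYP-D3/TZVP in the gas phase, each side as the set optimised it, each molecule on its own. The set assigned the saddle point to this reaction with a trained classifier, and it reports no path followed from it at a DFT level.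

Solution. In the reactant `C[C:3](C)([C:7]#N)[C:1](C)(C)[CH:2]=O` the cyano carbon C7 sits on C3 and the formyl carbon C2 sits on the neighbouring C1; both C1 and C3 carry two methyl groups. In the products the cyano and formyl groups are joined in `N#[C:7][CH:2]=O`, and the alkene `C[C:3](C)=[C:1](C)C` remains. So C2-C7 forms, C1-C2 breaks, C3-C7 breaks, and C1-C3 rises to a double bond. The reacting atoms C1, C2, C7 and C3 form a ring of four atoms at the transition state.

The forecaster reasoned that a thermal four-centre array of this kind should be costly. It thought that the four methyl groups would help the developing alkene, and that the cyano carbon could bridge from C3 to C2. The forecaster concluded that these aids would only partly offset the cost of the topology. For the geometry it expected C1-C2 to be stretched well beyond a single bond, and it expected C2-C7 to be partly formed.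

The height of the saddle point comes out as a barrier of 66.1 kcal/mol above the reactant. On this energy, the blind forecast of 55.0 kcal/mol for the barrier was 11.1 kcal/mol too low. The two sides differ by a 29.4 kcal/mol reaction energy. For the back reaction the calculation gives a reverse barrier above the separate products that comes to 36.6 kcal/mol.

The optimised saddle point has 1.86 Å for C2-C7 and 1.67 Å for C1-C2 and 2.28 Å for C3-C7 at the transition state. For the new bond, the forecast of 2.05 Å for C2-C7 was 0.19 Å too long. The forecast of 2.20 Å for C1-C2 was 0.53 Å too long. How far each bond has come is read from the bond orders: C2-C7 has made 53% of its change in bond order, and C1-C2 has made 23% of its change in bond order. For the third bond, C3-C7 has made 81% of its change in bond order.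

In short: a barrier of 66.1 kcal/mol above the reactant at B3LYP-D3/TZVP; C2-C7 further along than C1-C2 at the transition state.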